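`C[C:3](=[CH2:2])[CH-:4][N+:5]#[C:7]c1ncco1>>C[C:3]1=[CH:4][N:5]=[C:7](c2ncco2)[CH2:2]1`

`COC(=O)c1ccc([C:7]#[N+:5][CH-:4][C:3](C)=[CH2:2])cc1>>COC(=O)c1ccc([C:7]2=[N:5][CH:4]=[C:3](C)[CH2:2]2)cc1`

As drawn, from left to right, either reaction is a 1,5-electrocyclisation of a C-vinyl nitrile ylide.

The oxazol-2-yl member and the 4-(methoxycarbonyl)phenyl member share one reacting chain of five atoms: C2, C3, C4, N5 and C7. In each reactant, the methylene end C2 is doubly bonded to C3. C3 carries a methyl group and is joined to C4, a carbon with one hydrogen and a formal negative charge. C4 is bonded to N5, which has a formal positive charge and a triple bond to C7. In both reactions C7-C2 forms and closes the chain into a ring, and no bond is drawn as breaking. C3-C2 drops to a single bond, and C4-C3 rises to a double bond. The triple bond of the reactant is drawn as a double bond in the product, and the formal charges are gone. The one group that is changed sits on C7, directly on an atom of the new bond. In the oxazol-2-yl member it is an oxazole, a five-membered ring holding oxygen and nitrogen, attached through the carbon between those two ring atoms. In the 4-(methoxycarbonyl)phenyl member it is a benzene ring bearing a methyl ester at the position opposite C7. Each product is a neutral five-membered ring, with C2 as its ring methylene, the methyl group on C3 and the changed group on C7.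

Electronic energy and the gas phase apply to every barrier here; either member's barrier starts from the reactant at its lowest located minimum; a gap is called only where it is larger than 1.0 kcal/mol; the energies at both levels rest on the geometries optimised at B3LYP-D3(BJ)/def2-SVP. At B3LYP/def2-SVP the barrier is 15.7 kcal/mol for the oxazol-2-yl member and 13.8 kcal/mol for the 4-(methoxycarbonyl)phenyl member, a gap of 1.9 kcal/mol with the 4-(methoxycarbonyl)phenyl member as the lower. At B3LYP-D3(BJ)/def2-SVP the calculation gives 14.6 kcal/mol for the oxazol-2-yl member and 12.6 kcal/mol for the 4-(methoxycarbonyl)phenyl member, a gap of 2.0 kcal/mol with the 4-(methoxycarbonyl)phenyl member as the lower. Going from B3LYP/def2-SVP to B3LYP-D3(BJ)/def2-SVP, the barrier of the oxazol-2-yl member moves by -1.1 kcal/mol, that of the 4-(methoxycarbonyl)phenyl member by -1.2 kcal/mol; the gap between the two, counted as the 4-(methoxycarbonyl)phenyl member's barrier less the oxazol-2-yl member's, changes from -1.9 kcal/mol to -2.0 kcal/mol, by 0.1 kcal/mol. Over 112 counted pairs, made of 98 reactions of this class, a single barrier moves by a median of 1.1 kcal/mol, the gap of a pair by a median of 0.4 kcal/mol, signs left aside; eight of ten gaps stay within 0.8 kcal/mol; counted over the 61 pairs whose gap is called at B3LYP/def2-SVP: the same order at B3LYP-D3(BJ)/def2-SVP in 47, the other order in none, too close to call in 14; this pair is among those counted. Should a further pair of this class come up, what the gap is at B3LYP/def2-SVP serves as the estimate at B3LYP-D3(BJ)/def2-SVP, and eight of ten stay within 0.8 kcal/mol of that; a barrier by itself moves by 1.1 kcal/mol in the median, at least twice as far as a gap (0.4 kcal/mol); how true either level is lies outside these numbers. This pair's own move of the gap, 0.1 kcal/mol, lies within the 0.8 kcal/mol that covers eight cases of ten; and the order stands: the lower barrier is the 4-(methoxycarbonyl)phenyl member's at B3LYP/def2-SVP and at B3LYP-D3(BJ)/def2-SVP.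

How often such an estimate holds was counted on some computed cases of the class; for further cases it may hold less often.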